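`C/[C:5]([CH:1]=[C:6]=N)=[CH:2]/O`

Which bonds have to be made and broken among C1, C2, C5 and C6? Look at the step as drawn: `C/[C:5]([CH:1]=[C:6]=N)=[CH:2]/O>>[H]/N=[C:6]1\[CH:1]=[C:5](C)[CH:2]1O`. What changes in this step is this: a carbon-carbon bond forms, a carbon-carbon single bond becomes a double bond and two carbon-carbon double bonds become single bonds; the class of this step holds steps that start from one molecule, taken from a public data set and computed anew, that share one pattern of such changes with it. Of a structure only the changing bonds, and which of them have an atom in common, decide on membership; 10 non-hydrogen atoms is the largest member's size.

Now read the drawing with me. What is the reactant? It is an open chain in which C2, C5, C1 and C6 stand in a row. C2 carries a hydroxyl group and one hydrogen, and a double bond joins it to C5. C5 carries a methyl group, and a single bond joins it to C1. C1 carries one hydrogen and is double-bonded to C6. C6 has a second double bond, to a nitrogen bearing one hydrogen. You are looking at an enol at one end of the chain and a ketenimine at the other.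

Which bond is new? C2-C6 forms, joining the two ends of the chain, and no bond breaks. C5-C2 drops to a single bond, C5-C1 rises to a double bond, and C1-C6 drops to a single bond. At the saddle point the reacting atoms form a ring of four atoms. And the product? It holds a ring of four carbons, in which C2 bears the hydroxyl group and one hydrogen, and C6 bears an imine nitrogen outside the ring.

Geometries from B3LYP-D3(BJ)/def2-SVP; on them electronic energies in the gas phase, barriers from the minimum at the reactant end of the path. Between B3LYP-D3(BJ)/def2-SVP and ωB97M-V/def2-TZVP this step's barrier moves by -0.4 kcal/mol: from 46.2 kcal/mol to 45.8 kcal/mol. Over 388 steps of the class, computed alike, that change has a median of +1.2 kcal/mol; its middle eight tenths run from -0.1 kcal/mol to +2.5 kcal/mol: this step lies under the lower end of that span. A median move of +1.2 kcal/mol is less than the scatter around it: the allowance counts for more than the median; take the barrier at B3LYP-D3(BJ)/def2-SVP of a next step computed alike and add the median of its class; the barrier at ωB97M-V/def2-TZVP should lie within 1.3 kcal/mol of that: eight of ten or more of the counted steps lay inside. Left as it stands, this step's 46.2 kcal/mol at B3LYP-D3(BJ)/def2-SVP lies 0.4 kcal/mol from its barrier at ωB97M-V/def2-TZVP; with the median added the sum reads 47.4 kcal/mol and misses by 1.6 kcal/mol: outside the allowance; for this one step adding the median widens the miss. The 388 steps counted include this step.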